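`C/[C:5](C[NH:8][CH:7]=O)=[CH:9]\O`

What has to happen to C7-C9, N8-C5, N8-C7 and C5-C9 in `C/[C:5](C[NH:8][CH:7]=O)=[CH:9]\O>>C[C@:5]1([C@@H:9](O)[CH:7]=O)C[NH:8]1`?

The steps of one class all share one pattern of changing bonds between the same elements; in this step a carbon-carbon bond forms, a carbon-nitrogen bond forms, a carbon-nitrogen bond breaks and a carbon-carbon double bond becomes a single bond; the members are steps that start from one molecule, taken from two public data sets and computed anew. The class takes in which changing bonds share an atom and leaves out all else in a structure; in size the members go up to 10 non-hydrogen atoms.

Let us read the bonds off the structures. C7-C9 and N8-C5 are the new bonds, N8-C7 is the bond that breaks, and C5-C9 drops to a single bond. The reactant is one open-chain molecule in which a formamide and an enol are joined through a methylene group. N8 is the amide nitrogen: it bears a hydrogen, the methylene group and the formyl carbon C7. C7 bears a hydrogen and a doubly bonded oxygen. The methylene group leads to C5, which also bears a methyl group and is double-bonded to C9. C9 bears a hydroxyl group and a hydrogen. At the saddle point the reacting atoms C5, C9, C7 and N8 form a ring of four atoms. The product is an aziridine, and its new three-membered ring holds N8, C5 and the methylene carbon. N8 now bears a hydrogen and the two ring carbons. C5 is a stereocentre whose bonds outside the ring go to the methyl group and C9. C9, also a stereocentre, bears the hydroxyl group, a hydrogen and C7, which is now an aldehyde carbon.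

Barriers from the minimum at the reactant end of the path, in electronic energy, in the gas phase, on geometries optimised at B3LYP-D3(BJ)/def2-SVP. This step's barrier is 74.9 kcal/mol at B3LYP/def2-SVP and 73.9 kcal/mol at B3LYP-D3(BJ)/def2-SVP: it moves by -1.0 kcal/mol. That move has a median of -0.7 kcal/mol in its class (182 steps computed alike) and runs from -1.8 kcal/mol to +0.2 kcal/mol in eight of ten: this step lies inside that span. A median move of -0.7 kcal/mol is less than the scatter around it: the allowance counts for more than the median; for a next step computed alike expect the barrier at B3LYP-D3(BJ)/def2-SVP within 1.1 kcal/mol of its barrier at B3LYP/def2-SVP plus the class's median: in the class itself that held for eight of ten or more of the steps. If nothing is added, this step's barrier at B3LYP/def2-SVP is 1.0 kcal/mol off the one at B3LYP-D3(BJ)/def2-SVP; adding the median gives 74.2 kcal/mol and leaves 0.3 kcal/mol: within the allowance. This step is one of the 182 steps counted.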